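The ring of atoms in which the bonds change belongs to this step: `CN(C)C(=O)[CH:2]=[N+:4]=[N-:9].CCOC[C:3]#[CH:8]>>CCOC[C:3]1=[CH:8][N:9]=[N:4][C@H:2]1C(=O)N(C)C`. At the saddle point the reacting atoms C2, N4, N9, C8 and C3 form a ring of five atoms.

The step drawn here, read from left to right, is a 1,3-dipolar cycloaddition of a diazo compound to an alkyne.

Which bonds does the drawing ask for? On the left, C2 carries a hydrogen and the dimethylamide group, N4 carries the formal plus charge, and the end atom N9 carries the formal minus charge. In the alkyne, C3 bears the ethoxymethyl group and C8 bears a hydrogen. Two bonds form, C2-C3 and N9-C8. C2-N4 drops to a single bond. C3-C8 is drawn triple on the left and double on the right. The two formal charges are gone on the right, and the new ring in the product is neutral.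

Where do the structures come from? The saddle point and the minima on both sides were optimised at B3LYP-D3(BJ)/def2-SVP, and every other level here is a single point on those structures. The level is B3LYP-D3(BJ)/def2-SVP in the gas phase, the energies are given in electronic energy and a barrier is counted from the separated molecules, unless something else is named.

Two questions are open. What does a change of level do to the barrier of this one saddle point? And how high is that barrier at each level?

The shifts settle the first question. One single point differs from the level of the structures in its basis set alone, and it comes first. From B3LYP-D3(BJ)/def2-SVP to B3LYP-D3(BJ)/def2-TZVP//B3LYP-D3(BJ)/def2-SVP the barrier, counted from the separated molecules, rises by 5.3 kcal/mol; both barriers are in electronic energy in the gas phase. The other single point carries a different name in both of its parts. From B3LYP-D3(BJ)/def2-SVP to B3LYP/6-31G(d)//B3LYP-D3(BJ)/def2-SVP the barrier, counted from the separated molecules, rises by 9.1 kcal/mol; both barriers are in electronic energy in the gas phase.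

The barriers themselves settle the second question, starting from the level of the structures. The calculation gives a barrier of 12.6 kcal/mol at B3LYP-D3(BJ)/def2-SVP in the gas phase, in electronic energy, above the separated molecules. Next comes a barrier of 17.9 kcal/mol at B3LYP-D3(BJ)/def2-TZVP//B3LYP-D3(BJ)/def2-SVP in the gas phase, in electronic energy, above the separated molecules. The remaining single point yields a barrier of 21.7 kcal/mol at B3LYP/6-31G(d)//B3LYP-D3(BJ)/def2-SVP in the gas phase, in electronic energy, above the separated molecules.

What lies between the two sides of the step, the separate molecules `CN(C)C(=O)C=[N+]=[N-]` and `C#CCOCC` on the left and `CCOCC1=CN=N[C@H]1C(=O)N(C)C` on the right? In the same order of levels, the step has a reaction energy of -53.0 kcal/mol at B3LYP-D3(BJ)/def2-SVP in the gas phase, in electronic energy, between the separate, relaxed molecules of the two sides. Then comes a reaction energy of -45.2 kcal/mol at B3LYP-D3(BJ)/def2-TZVP//B3LYP-D3(BJ)/def2-SVP in the gas phase, in electronic energy, between the separate, relaxed molecules of the two sides. The remaining entry is a reaction energy of -47.8 kcal/mol at B3LYP/6-31G(d)//B3LYP-D3(BJ)/def2-SVP in the gas phase, in electronic energy, between the separate, relaxed molecules of the two sides.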